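Let us begin with what the forecaster can see and what it cannot. It can see the structures, the bonds that change, the level, the medium and the question asked; what it cannot see is any number from the calculation. We put the step on the board as drawn: `C/[N+:7]([CH2-:1])=[CH:5]/C.C[Se][CH:8]=[CH2:9]>>C[Se][C@H:8]1[CH2:1][N:7](C)[C@@H:5](C)[CH2:9]1`.

The step drawn here, read from left to right, is a 1,3-dipolar cycloaddition of an azomethine ylide to an alkene.

Partner A is `[CH2-:1]/[N+:7](C)=[CH:5]\C`, which bears C1, C5 and N7, and partner B is `[CH2:9]=[CH:8][Se]C`, which bears C8 and C9.

We can all read the drawing. Partner A has a methyl group on N7 and another on C5, and C1 is a bare methylene end. Partner B has its selenium on C8, and that selenium bears a methyl group. C5-C9 forms and C1-C8 forms. C5-N7 drops to a single bond, and C9-C8 drops to a single bond. The drawn product is a five-membered ring holding N7.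

From there the forecaster has to reason toward a barrier. The forecaster reasoned that a dipole with only methyl groups would be high in energy and very nucleophilic. It reasoned that the gap to the alkene would be small and that the barrier would be low for that reason. It expected the selenium lone pair to make partner B only slightly electron-rich, and it expected the alkene neither to speed nor greatly to slow the reaction. The forecaster inferred one figure for the barrier from these thoughts.

Next come the two new bonds. The forecaster reasoned that C1 would be the more exposed and more nucleophilic end of the dipole. It expected the methyl group on C5 to hold that end back. It expected the selenium on C8 to polarize the alkene and to stabilize developing charge. The forecaster concluded that C1-C8 would be the more advanced bond and that C5-C9 would be the less advanced one. It reasoned that both would stay long and that the two partners would be only slightly distorted at the transition state. The forecaster inferred an early transition state from this.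

Now we turn to the calculation. Unless something else is named, barriers are counted from the separated molecules and given in electronic energy, in the gas phase, at ωB97M-V/def2-TZVP//B3LYP-D3(BJ)/def2-SVP. This step's numbers are for its exo transition state, which lies above the endo one.

We take the frontier orbitals as our way in. The calculation places the HOMO of partner A at -4.1 eV at B3LYP-D3(BJ)/def2-SVP, and partner B offers the LUMO of partner B at -0.1 eV at B3LYP-D3(BJ)/def2-SVP. Across the pair, the gap from the HOMO of partner A to the LUMO of partner B at B3LYP-D3(BJ)/def2-SVP, 4.0 eV, is smaller than the gap from the HOMO of partner B to the LUMO of partner A at B3LYP-D3(BJ)/def2-SVP, 5.8 eV.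

How high is the climb? Two starting points go on the board. One of them gives a 4.6 kcal/mol barrier at ωB97M-V/def2-TZVP//B3LYP-D3(BJ)/def2-SVP in the gas phase, in electronic energy, above the complex of the two partners. The other gives a 0.6 kcal/mol barrier at ωB97M-V/def2-TZVP//B3LYP-D3(BJ)/def2-SVP in the gas phase, in electronic energy, above the separated molecules. The blind forecast of 8.0 kcal/mol for the barrier in electronic energy above the separated molecules at ωB97M-V/def2-TZVP//B3LYP-D3(BJ)/def2-SVP in the gas phase turned out 7.4 kcal/mol too high.

What do the partners pay to reach that point? Here the electronic distortion energy of partner A at B3LYP-D3(BJ)/def2-SVP in the gas phase, 6.9 kcal/mol, is larger than that of partner B, 5.8 kcal/mol. Against this cost we write an electronic interaction energy of -15.0 kcal/mol between the two distorted partners at the transition state at B3LYP-D3(BJ)/def2-SVP in the gas phase. For the step as a whole, the calculation has a -71.5 kcal/mol reaction energy at ωB97M-V/def2-TZVP//B3LYP-D3(BJ)/def2-SVP in the gas phase, in electronic energy, between the separate, relaxed molecules of the two sides.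

Now the geometry of the saddle point, one new bond at a time. The optimised structure has C5-C9 measuring 2.40 Å at the transition state. The forecast of 2.32 Å for C5-C9 turned out 0.08 Å too short, which counts as a hit. The other new bond appears in that structure as C1-C8 measuring 2.58 Å. The forecast of 2.20 Å for C1-C8 turned out 0.38 Å too short. By these lengths, the forecast that C1-C8 would be the more advanced bond does not hold: C5-C9 is the shorter of the two. For scale, we note C5-C9 measuring 1.55 Å at the product end of the path and C1-C8 measuring 1.56 Å.

How far have the bonds come, then? The charges are IAO charges and the bond orders are of Wiberg's kind, in the IAO basis, at B3LYP-D3(BJ)/def2-SVP. The two new bonds carry a C5-C9 bond order of 0.27 at the transition state and a C1-C8 bond order of 0.24. In the old framework of the partners we find a C5-N7 bond order of 1.31, a C9-C8 bond order of 1.66 and a C1-N7 bond order of 1.32. Put as progress, C5-C9 has made 25% of its change in bond order, and C1-C8 has made 22% of its change in bond order. On average the two forming bonds stand at 24% of their change in bond order. The blind forecast that the transition state would be early holds: the transition state is early.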